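I start from the drawing. `[CH2:2](c1c(c(cc(C)o1)=O)O)[N:8]1[CH2:4][CH2:6][CH:1]([CH2:3][CH2:7]1)[c:5]1ccccn1` I begin at the methyl group on the pyranone ring. I walk around that ring, past the carbonyl and then the hydroxyl, to the ring carbon that holds C2. C2 is a methylene, and it takes me to N8. N8 sits in a saturated ring, and I trace it as C4-C6-C1-C3-C7-N8. That ring is what moves. C1 carries a pyridine ring through C5, the carbon beside the pyridine nitrogen. The step is a piperidine ring leaving its chair. C5 on C1 is axial and C2 on N8 is equatorial in the starting chair. The two minima are a chair and a twist-boat. The origin of both energies and geometries is OrbMol v2 (a neural network potential). The path starts from this chair, which need not be the lower one.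

The forecaster began from the idea that the ring sat in its less comfortable chair and that this set both numbers. It took a plain saturated ring of this kind as its baseline for the crest and the twist-boat, then trimmed both values a little, as the torsions around N8 felt softer with fewer hydrogens on that atom. It reasoned that the pyridine ring on C1 met axial hydrogens across the ring, though a flat ring could turn edge-on and ease part of that cost. Twisting carried C5 to a roomier place, so the forecaster let the end form shed much of the strain. The barrier gained less, it judged, as the crest still demanded eclipsing around the ring and released only part of the axial strain. It saw the methylene C2 staying equatorial-like and the pyranone hydroxyl keeping a contact with N8 or with the neighbouring carbonyl, one that might weaken at the crest and add a few tenths. The pyridine nitrogen, it thought, added little.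

Now I turn to the calculation. The zero is the starting minimum, with gas-phase electronic energy, where nothing else is named. The climb takes an 8.6 kcal/mol barrier in electronic energy. The barrier belongs to one initial conformer. On the barrier in electronic energy the forecaster gave 9.5 kcal/mol, which is 0.9 kcal/mol too high. I read 8.9 kcal/mol as the free energy of activation at 298 K (low modes after Grimme). The step ends 3.4 kcal/mol above its start in electronic energy. For the end minus the start in electronic energy the guess was 3.5 kcal/mol, 0.1 kcal/mol too high. I note a barrier of 5.2 kcal/mol in electronic energy for the way back. In free energy at 298 K the end lies at 4.0 kcal/mol against the start. What happens at N8 along the way? At the transition state the total of the bond angles around N8 comes to 350°; it is about 335° in the chair and about 340° in the twist-boat. The potential approximates ωB97M-V with def2-TZVPD. And the ring as a whole? The total pucker of the ring is 0.57 Å in the chair, 0.56 Å in the transition state and 0.74 Å in the twist-boat. Other ways out of this chair, and the other chair, were not computed.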